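What has to happen to the bonds in `c1cncc(/[C:1](=[CH:2]/[CH:4]=[CH2:6])[CH:9]=[CH2:3])c1>>c1cncc([C:1]2=[CH:9][CH2:3][CH2:6][CH:4]=[CH:2]2)c1`, and how far does the barrier of this step move between two kinds of calculation?

One bond has to be made, C6-C3, and no bond has to be broken outright. The step drawn here, read from left to right, is a 6 pi electrocyclic ring closure.

Let us go through the reactant slowly. It is an open chain of six carbons, in the sequence C3, C9, C1, C2, C4, C6. Three double bonds alternate with two single bonds along this chain: C9-C3, C2-C1 and C6-C4 are the double bonds, and C1-C9 and C4-C2 are the single bonds between them. The two ends of the chain, C3 and C6, are methylene ends, each carrying two hydrogens. C9, C2 and C4 each carry one hydrogen. C1 carries none: it holds the one substituent of the chain, a pyridine ring, attached through the ring carbon two bonds away from the ring nitrogen. None of the pyridine atoms is among the atoms that change their bonds. As drawn, C4 and C9 stand on the same side of the C2-C1 double bond, with the pyridine ring trans to C4.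

Now the changes. C6-C3 is the new bond, and it joins the two methylene ends. C9-C3, C2-C1 and C6-C4 each drop to a single bond. C1-C9 and C4-C2 each rise to a double bond. No hydrogen moves. What is new in the product, `[CH:4]1=[CH:2][C:1](c2cccnc2)=[CH:9][CH2:3][CH2:6]1`, is a six-membered carbon ring, with C3 and C6 as adjacent ring methylene groups and the pyridine ring on the ring carbon C1.

Gas phase, electronic energies, barriers from the reactant at its lowest located minimum; the geometries come from B3LYP-D3(BJ)/def2-SVP. 27.8 kcal/mol at B3LYP/def2-SVP, 26.5 kcal/mol at B3LYP-D3(BJ)/def2-SVP: this step's barrier moves by -1.3 kcal/mol between the two. The class's own record, 171 steps computed alike: a median move of -1.5 kcal/mol, eight of ten from -3.3 kcal/mol to -1.0 kcal/mol: this step lies inside that span. The barrier at B3LYP/def2-SVP with the class's median added came within 1.8 kcal/mol of the barrier at B3LYP-D3(BJ)/def2-SVP in eight of ten or more of these steps: allow for as much on a next step of the class. For this step too the sum came within the allowance: 26.3 kcal/mol, 0.2 kcal/mol from its barrier at B3LYP-D3(BJ)/def2-SVP.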